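At the reactant end of the path no bond has started to change, and each molecule still has the connections drawn on the left of the reaction `[BH3-:8][NH3+:4].FC(F)(F)Oc1cccc([CH:2]=[O:5])c1>>[BH2:8][NH2:4].FC(F)(F)Oc1cccc([CH2:2][OH:5])c1`. The step drawn here, read from left to right, is a transfer of two hydrogens from an amine borane to a carbonyl group.

The left side holds two molecules. The first is the amine borane `[BH3-:8][NH3+:4]`, in which a single bond joins B8 and N4. B8 carries three hydrogens, one of them named H8, and bears a formal negative charge as drawn. N4 also carries three hydrogens, one of them named H4, and bears a formal positive charge as drawn. Each of these two atoms has hydrogens as its sole neighbours apart from the other. The second molecule is the aldehyde `[O:5]=[CH:2]c1cccc(OC(F)(F)F)c1`, with C2 doubly bonded to O5. C2 carries one hydrogen, and its third neighbour is a carbon of a benzene ring. O5 has C2 as its sole neighbour. A trifluoromethoxy group sits on the same ring, attached through its own oxygen, and one ring carbon stands between the carbon that bears C2 and the carbon that bears this group.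

Two bonds form and two break in this step. On the boron side, B8-H8 breaks and H8-C2 forms as a new bond, which places H8 on the carbon. On the nitrogen side, H4-N4 breaks and H4-O5 forms as a new bond, which places H4 on the oxygen. C2-O5 drops to a single bond. The right side again holds two molecules. In the alcohol `[OH:5][CH2:2]c1cccc(OC(F)(F)F)c1`, C2 carries the former H8 and its original hydrogen along with O5 and the ring carbon, and O5 carries the former H4 as a hydroxyl group. The benzene ring and the trifluoromethoxy group are drawn as they were. In the aminoborane `[BH2:8][NH2:4]`, B8 and N4 stay joined, each of them carries two hydrogens, and both are drawn as neutral atoms.

A bond's progress is the share made of its change in Wiberg bond order from end to end of the path; the energies, electronic, in the gas phase, at B3LYP-D3(BJ)/def2-SVP, count from the complex of the two partners. The step has a barrier of 11.6 kcal/mol and a reaction energy of -16.3 kcal/mol. The saddle point has H4-O5 at 1.34 Å (bond order 0.31), H8-C2 at 1.40 Å (bond order 0.42), H4-N4 at 1.16 Å (bond order 0.58) and B8-H8 at 1.37 Å (bond order 0.51). At the saddle point the four forming and breaking bonds have come 40% of their way on the mean; its class, 97 steps computed alike, has a median of 38%, with eight of ten from 35% to 41%: this step lies at the upper edge of that span, within a point of its end. These steps split at their median reaction energy, -15.3 kcal/mol: the more downhill half has its saddle points at a median of 38%, the other half at 39%: within a point of each other: in this class the two halves do not part; this step is of the more downhill half. Three classes, computed alike and ordered by their median reaction energies, each with that median and, behind it, the median of how far the bonds have come at its saddle points: 166 steps of the kind an intramolecular Diels-Alder reaction: -36.3 kcal/mol, 35%; this step's own class, 97 steps: -15.3 kcal/mol, 38%; 508 steps of the kind a [1,5]-sigmatropic hydrogen shift: -3.4 kcal/mol, 49%. On a next step of this step's class allow for 3 points to either side of the class's median: eight of ten or more of its steps lie within that.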